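`C[C:8](C)=[O+:5][O-:9].CC(=O)OCC1([SH:7])CC1`

Let us start with what stands on the board. On the left we have two molecules. In one of them, C8 carries two methyl groups and is drawn with a double bond to O5. O5 bears a formal positive charge, and O9, joined to O5 by a single bond, bears a formal negative charge. The other molecule is a thiol. Its skeleton holds a ring of three carbon atoms. S7 is bonded to one carbon of that ring, and H7 is bonded to S7. That same ring carbon also carries a methylene group, and the methylene group bears the ester group.

The whole change, as drawn, is `C[C:8](C)=[O+:5][O-:9].CC(=O)OCC1([SH:7])CC1>>CC(=O)OCC1([S:7][C:8](C)(C)[O:5][OH:9])CC1`. The step drawn here, read from left to right, is an addition of the S-H bond of a single thiol molecule across a carbonyl oxide, computed in the gas phase.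

Reading across the arrow, we count what changes. C8-S7 forms, O9-H7 forms, S7-H7 breaks, and C8-O5 drops to a single bond. In the product, S7 is bonded to C8, the former H7 is bonded to O9, and a chain runs from S7 through C8 and O5 to O9. The two methyl groups stay on C8, and the ring and the ester group are drawn alike on both sides.

We have a few things to settle on this path, and we need our conventions on the board. For all that comes, energies are given in electronic energy at B3LYP-D3(BJ)/def2-SVP in the gas phase and a barrier is counted from the complex of the two partners, unless something else is named. Also, by bond order is meant the Wiberg bond order in the IAO basis, by charge the IAO charge.

Where on the path does the transition state lie? 18% of the stretch of the path in which the bonds change lies before the transition state. The climb to it comes out as a 5.0 kcal/mol barrier at B3LYP-D3(BJ)/def2-SVP in the gas phase, in electronic energy, above the complex of the two partners. Beside this stands a 7.7 kcal/mol barrier at ωB97M-V/def2-TZVP//B3LYP-D3(BJ)/def2-SVP in the gas phase, in electronic energy, above the complex of the two partners.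

How far have C8-S7, O9-H7 and S7-H7 moved by that point? The three forming and breaking bonds have made 26% of their change in bond order at the transition state, on average: by that measure (under 40% early, over 60% late) it is early; where it lies on the way, in per cent of the stretch, is another measure.

How do O9-H7 and S7-H7 go relative to each other: in concert, or one after the other? Along the path O9-H7 and S7-H7 change together, and at the transition state, O9-H7 and S7-H7 are about equally far along.

And at which place in the stretch does each of the three bonds reach the midpoint of its change? C8-S7 reaches half of its change at 38% of the stretch of the path in which the bonds change; O9-H7 reaches half of its change at 22% of that stretch; S7-H7 reaches half of its change at 22% of that stretch.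

Now we look at H7 with its two neighbours S7 and O9, and at the gap between C8 and S7. 51% into the stretch of the path in which the bonds change, the electronic energy at B3LYP-D3(BJ)/def2-SVP in the gas phase stands at 4.8 kcal/mol below the complex of the two partners; C8-S7 is 2.54 Å long (bond order 0.55), O9-H7 is 1.02 Å long (0.70), S7-H7 is 2.00 Å long (0.20).

We stay with C8-S7, O9-H7 and S7-H7 and move on to the next point we want. 98% into that stretch the energy stands at -20.9 kcal/mol; C8-S7 is 2.02 Å long (bond order 0.85), O9-H7 is 0.99 Å long (0.78), S7-H7 is 2.21 Å long (0.10).

The path goes on beyond the point at 98% of that stretch: the energy there is still 5.2 kcal/mol above the minimum at the product end of the path. The calculation gives a reaction energy of -26.1 kcal/mol at B3LYP-D3(BJ)/def2-SVP in the gas phase, in electronic energy, between the minima at the two ends of the path.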